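Start with the ring of atoms in which the bonds change, and read it off the reaction as drawn: `Fc1ccc([C:1]#[N+:3][O-:6])cc1.C[C:9](Br)=[CH2:7]>>C[C@:9]1(Br)[O:6][N:3]=[C:1](c2ccc(F)cc2)[CH2:7]1`. Which atoms make that ring? Five reacting atoms form it at the transition state: C1, N3 and O6 from the nitrile oxide, C7 and C9 from the alkene.

Take the nitrile oxide. C1 carries the fluorophenyl ring and is triply bonded to N3. N3 bears a positive formal charge, and O6, on its other side, bears a negative one. The chain of three atoms has two ends, C1 and O6, and those are the ends that meet the alkene.

Now the other partner. C9 carries a methyl group and a bromine and is doubly bonded to C7, a methylene end. What joins what? In the product C1 is bonded to C7 and O6 is bonded to C9, so the methylene end goes to the carbon of the chain, and the oxygen goes to the carbon that holds the bromine.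

Does the bromine leave? No: it stays on C9. In the product C9 has four different neighbours, namely bromine, the methyl group, O6 and C7, so it is a stereocentre, and the product is drawn as one of its two mirror forms.

Count round the product: C1, N3, O6, C9, C7 and back to C1 make a five-membered ring with a double bond between C1 and N3. Where have the formal charges gone? The product as drawn has none. The fluorophenyl ring comes through unchanged, its fluorine still on the carbon opposite the one joined to C1.

How high is the barrier to this ring closure?

Each number in a solvent rests on single points at the gas-phase geometries, in electronic energy at B3LYP-D3(BJ)/def2-SVP, and is set against the gas phase; the barrier is counted from the complex of the two partners; up to 0.5 kcal/mol counts as about the same. The calculation finds a barrier of 17.5 kcal/mol in the gas phase for this step. With the conductor-like model, acetonitrile lowers the barrier by 0.3 kcal/mol; toluene lowers it by 0.1 kcal/mol: both count as about the same as in the gas phase. With SMD, acetonitrile lowers the barrier by 0.9 kcal/mol; toluene lowers it by 0.4 kcal/mol: the second counts as about the same as in the gas phase. The two continuum models part most for acetonitrile: SMD gives a barrier 0.6 kcal/mol lower than the conductor-like model.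

The charges are IAO charges. The labelled atoms are C1, N3 and O6 of the nitrile oxide and C7 and C9 of the alkene: C1-C7 and O6-C9 form, C1-N3 drops from a triple to a double bond, C7-C9 drops to a single bond, and O6-N3 is drawn single on both sides. At the transition state the labelled atoms bear 0.13 e less charge, signs aside, than at the reactant end of the path. Of every 100 steps computed alike whose labelled atoms bear over 0.10 e less charge, signs aside, at the transition state, acetonitrile in the conductor-like model lowers the barrier in 31, leaves it about the same in 38 and raises it in 31: this step is one of the 38 with about the same barrier; in SMD acetonitrile lowers this step's barrier.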